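`C[C:2](C)=[N+:3]=[N-:8].CC(C)OC[C:5]#[CH:1]`

Take a ring of five atoms, C2, N3, N8, C5 and C1, in the reaction `C[C:2](C)=[N+:3]=[N-:8].CC(C)OC[C:5]#[CH:1]>>CC(C)OC[C:5]1=[CH:1][C:2](C)(C)[N:3]=[N:8]1`. As drawn, from left to right, this step is a 1,3-dipolar cycloaddition of a diazo compound to an alkyne. You can read the atoms of that ring off the drawing, so start there. On the diazo side, C2 carries two methyl groups and is bonded to N3, which is bonded in turn to the terminal N8. N3 bears the formal positive charge and N8 the formal negative charge. On the alkyne side, C1 is the end that carries hydrogen, while C5 carries a methylene group, and that methylene group leads through an oxygen to an isopropyl group.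

Now compare the two sides of the arrow. Two bonds form, C2-C1 and N8-C5, and the five atoms close into a ring. C1-C5 is drawn triple on the left of the arrow and double on the right. C2-N3 is drawn double on the left and single on the right. In the drawn ring, C2 keeps both methyl groups, C1 keeps its hydrogen, and the side chain on C5 stands outside the ring.

From here on, unless the sentence names something else, read every energy as electronic energy at B3LYP-D3(BJ)/def2-SVP in the gas phase and every barrier as measured from the complex of the two partners. As for the bonds, bond orders are Wiberg bond orders in the IAO basis. The path has a single stage.

Now put your eye on C2-C1 and N8-C5, the two bonds that form. In the calculation, at 3% of the stretch of the path in which the bonds change, the electronic energy at B3LYP-D3(BJ)/def2-SVP in the gas phase is 7.2 kcal/mol above the complex of the two partners, with C2-C1 at 2.55 Å (bond order 0.08), N8-C5 at 2.64 Å (0.06).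

Where does the transition state lie? The transition state comes at 28% of the stretch of the path in which the bonds change. And how high is it? The climb comes out as a barrier of 12.0 kcal/mol in electronic energy above the complex of the two partners at B3LYP-D3(BJ)/def2-SVP in the gas phase, beside a barrier of 13.5 kcal/mol in electronic energy above the complex of the two partners at ωB97M-V/def2-TZVP//B3LYP-D3(BJ)/def2-SVP in the gas phase. How far have the two forming bonds come at the transition state? The two forming bonds have made 24% of their change in bond order at the transition state, on average: by that measure (under 40% early, over 60% late) it is early; where it lies on the way, in per cent of the stretch, is another measure.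

Now go past the transition state and look at C2-C1 and N8-C5 again. At 74% of the stretch of the path in which the bonds change, the electronic energy at B3LYP-D3(BJ)/def2-SVP in the gas phase is 19.0 kcal/mol below the complex of the two partners, with C2-C1 at 1.66 Å (bond order 0.89), N8-C5 at 1.92 Å (0.72). From the point at 74% of that stretch the energy has 34.3 kcal/mol yet to fall to the minimum at the product end of the path. The step has a -53.3 kcal/mol reaction energy in electronic energy between the minima at the two ends of the path at B3LYP-D3(BJ)/def2-SVP in the gas phase.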